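Two bonds are at issue in `C[SiH:5](C)[C:6](c1ccc(F)cc1)=[O:9]>>C[SiH:5](C)[O:9][C:6]c1ccc(F)cc1`: Si5-O9 has to form and Si5-C6 has to break. As drawn, from left to right, this step is a 1,2-shift of silicon from carbon to oxygen in an acylsilane. In the reactant, the silicon atom Si5 bears two methyl groups and one hydrogen, and its fourth bond runs to the carbonyl carbon C6. C6 is double-bonded to O9 and singly bonded to a benzene ring, which carries a fluorine atom para to the point of attachment. Si5 and O9 start out as neighbours of the same atom, with C6 between them. The product is a siloxycarbene, in which O9 forms the bridge between Si5 and C6. C6-O9 drops to a single bond. C6 is drawn there as a neutral carbon with two bonds, one to O9 and one to the ring, and it carries no hydrogen. Neither side of the drawn reaction has a formal charge.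

Every structure stays as optimised in the gas phase; a solvent model changes the energy alone; every barrier is taken from the reactant at its lowest located minimum; all barriers rest on electronic energies from B3LYP-D3(BJ)/def2-SVP. The barrier of this step is 35.8 kcal/mol in the gas phase, 36.3 kcal/mol in a conductor-like polarizable continuum model of toluene, and the shift is +0.5 kcal/mol. Across the 105 steps counted in this class, the shifts centre on a median of +0.5 kcal/mol, with eight of ten inside +0.1 kcal/mol to +0.9 kcal/mol; this step is one of the counted; it lies within that span. When a further step of the class is taken up, the barrier in the gas phase plus 0.5 kcal/mol serves as the estimate of the one in the conductor-like model of toluene, in most cases within 0.4 kcal/mol (so far does the span reach from its median); such a margin leaves the continuum model's own error aside; with 0.4 kcal/mol of margin on 0.5 kcal/mol, eight cases of ten share the sign of the shift, while its size runs from +0.1 kcal/mol to +0.9 kcal/mol. Put to this step, the rule gives 35.8 kcal/mol plus 0.5 kcal/mol, or 36.3 kcal/mol: to the tenth the barrier computed in the conductor-like model of toluene; with nothing added the gap would be 0.5 kcal/mol.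

How often such an estimate holds was counted on some computed cases of the class; for further cases it may hold less often.

With the geometries unchanged, a better level, ωB97M-V/def2-TZVP, gives this step a gas-phase barrier of 28.6 kcal/mol.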